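Take the ketene `C[CH:5]=[C:1]=O`: its terminal carbon C5 bears a hydrogen and a methyl group, and its central carbon C1 bears the ketene oxygen and nothing else. In the other three ketenes, `O=[C:1]=[CH:5]Br`, `O=[C:1]=[CH:5]Cl` and `O=[C:1]=[CH:5]F`, a bromine, a chlorine or a fluorine atom stands on C5 in place of that methyl group. As drawn, the members fall into two kinds: three with a halogen atom bonded straight to C5, and one with a carbon atom bonded there.

The partner is the same throughout, the aldehyde `[O:2]=[CH:6]CC1OCCO1`, with O2 as its carbonyl oxygen and C6 as its carbonyl carbon. C6 bears a hydrogen and a methylene group. That methylene group leads on to a ring of five atoms, two of them oxygen.

What happens to these two molecules? The methyl member is drawn as `C[CH:5]=[C:1]=O.C1COC(C[CH:6]=[O:2])O1>>C[C@@H:5]1[C:1](=O)[O:2][C@@H:6]1CC1OCCO1`. In all four members C5-C6 forms and C1-O2 forms, C5-C1 drops to a single bond, and C6-O2 drops to a single bond. The product `C[C@@H]1C(=O)O[C@@H]1CC1OCCO1` holds a ring of four atoms, three of them carbon and one oxygen. The varied group stays on the ring carbon next to the carbonyl group, which places it on a reacting atom from start to finish.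

What should that group do to the barrier? From the structures one would expect O2 to approach C1 as a weak nucleophile. The forecaster reasoned that C1 would be the electrophilic site of the ketene. It reasoned that electron density would then be pushed onto the ketene and that C5 would take on partly negative character. The forecaster argued that a group stabilising this charge should ease the addition and that a donating group should hinder it. The forecaster expected that the methyl group would donate electrons and give the highest barrier of the four. It thought that all three halogens would activate the ketene by inductive withdrawal. The forecaster reasoned that the compact lone pairs of fluorine would repel charge on C5 and blunt the benefit. It thought that chlorine and above all bromine would disperse the charge more effectively. The forecaster expected that the bromo member would have the lowest barrier, with the chloro member slightly above it and the fluoro member higher again.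

How high are the four barriers? Unless something else is named, an energy here is an electronic energy at ωB97M-V/def2-TZVP on geometries from B3LYP-D3(BJ)/def2-SVP in the gas phase, and a barrier is counted from the separated molecules. The blind forecast that the barriers would rise in the order the bromo member, the chloro member, the fluoro member and the methyl member does not hold: in rising order of the barrier in electronic energy above the separated molecules at ωB97M-V/def2-TZVP//B3LYP-D3(BJ)/def2-SVP in the gas phase: the fluoro member, 13.2 kcal/mol; the chloro member, 18.5 kcal/mol; the bromo member, 19.9 kcal/mol; the methyl member, 23.1 kcal/mol. The calculation gives a range of 9.9 kcal/mol between the lowest and the highest value of the barrier in electronic energy above the separated molecules at ωB97M-V/def2-TZVP//B3LYP-D3(BJ)/def2-SVP in the gas phase in the series.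

Which other quantity changes from member to member along with these barriers? The reaction energies come next. The ring closure with the methyl group on C5 comes with a reaction energy for the methyl member of -35.5 kcal/mol in electronic energy between the separate, relaxed molecules of the two sides at ωB97M-V/def2-TZVP//B3LYP-D3(BJ)/def2-SVP in the gas phase. For bromine on C5 the calculation has a reaction energy for the bromo member of -37.4 kcal/mol in electronic energy between the separate, relaxed molecules of the two sides at ωB97M-V/def2-TZVP//B3LYP-D3(BJ)/def2-SVP in the gas phase. Chlorine on C5 brings a reaction energy for the chloro member of -38.4 kcal/mol in electronic energy between the separate, relaxed molecules of the two sides at ωB97M-V/def2-TZVP//B3LYP-D3(BJ)/def2-SVP in the gas phase. With fluorine on C5 there is a reaction energy for the fluoro member of -45.8 kcal/mol in electronic energy between the separate, relaxed molecules of the two sides at ωB97M-V/def2-TZVP//B3LYP-D3(BJ)/def2-SVP in the gas phase. Does the reaction energy go along with the barrier here?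

Among the four members, in every pair that differs in both, the lower barrier in electronic energy above the separated molecules at ωB97M-V/def2-TZVP//B3LYP-D3(BJ)/def2-SVP in the gas phase goes with the lower reaction energy between the separate, relaxed molecules of the two sides; in one further pair the barrier differs though the reaction energy does not.

Now the geometry of the transition states, starting with the new bond between the two carbons. The optimised structures have C5-C6 at 2.28 Å at the transition state of the methyl member and C5-C6 at 2.34 Å at the transition state of the bromo member. Next stand C5-C6 at 2.38 Å at the transition state of the chloro member and C5-C6 at 2.37 Å at the transition state of the fluoro member. Does the C5-C6 distance at the transition state go along with the barrier?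

Among the four members, in every pair that differs in both, the lower barrier in electronic energy above the separated molecules at ωB97M-V/def2-TZVP//B3LYP-D3(BJ)/def2-SVP in the gas phase goes with the longer C5-C6 distance at the transition state; in two further pairs the barrier differs though that distance does not.

Now the other new bond, C1-O2. In rising order of the length of C1-O2 at the transition state: the chloro member, 1.76 Å, and the bromo member, 1.77 Å, about the same; the methyl member, 1.83 Å, and the fluoro member, 1.86 Å, about the same. Does this distance go along with the barrier?

Among the four members, in two of the four pairs that differ in both, the lower barrier in electronic energy above the separated molecules at ωB97M-V/def2-TZVP//B3LYP-D3(BJ)/def2-SVP in the gas phase goes with the shorter C1-O2 distance at the transition state, in the other two with the longer: the two do not go one way together; in two further pairs the barrier differs though that distance does not.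

Next comes the progress of the bonds on the way to the saddle point. The bond orders are of Wiberg's kind, in the IAO basis, at B3LYP-D3(BJ)/def2-SVP. The transition state is early in all four members. The two forming bonds have made 35% of their change in bond order on average at the transition state of the methyl member, and the two forming bonds have made 34% of their change in bond order on average at the transition state of the bromo member. The two forming bonds have made 34% of their change in bond order on average at the transition state of the chloro member, and the two forming bonds have made 29% of their change in bond order on average at the transition state of the fluoro member.

How evenly do the bonds change in each member? The calculation has a synchronicity of 0.91 at the transition state of the methyl member and a synchronicity of 0.81 at the transition state of the bromo member. Beside these stand a synchronicity of 0.76 at the transition state of the chloro member and a synchronicity of 0.82 at the transition state of the fluoro member.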